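`[CH:4]#[N+:6][S-:1].COC[CH:9]=[C:7](C)C`

The bonds we have to make are C4-C9 and S1-C7, and here is the step that asks for them: `[CH:4]#[N+:6][S-:1].COC[CH:9]=[C:7](C)C>>COC[C@H:9]1[CH:4]=[N:6][S:1][C:7]1(C)C`. Let us read the board slowly. On the left, C4 carries one hydrogen and a triple bond to N6, N6 bears the formal plus charge, and S1 at the end bears the formal minus. In the other molecule, C9-C7 is the double bond; C7 holds two methyl groups and C9 holds the methoxymethyl group. C9-C7 drops to a single bond. C4-N6, triple as drawn on the left, stands double on the right. The product carries a five-membered ring, and both formal charges are gone.

As drawn, from left to right, this step is a 1,3-dipolar cycloaddition of a nitrile sulfide to an alkene.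

Now, what do we mean by the barrier of this step? How high is the saddle point? From where do we count it? Does the number stay put when we keep the structures and change the level?

We need a convention for the energies: energies are given in electronic energy at ωB97M-V/def2-TZVP//B3LYP-D3(BJ)/def2-SVP in the gas phase, unless something else is named, and a barrier is counted from the separated molecules. For the saddle point of this step the calculation finds an 8.8 kcal/mol barrier in electronic energy above the separated molecules at ωB97M-V/def2-TZVP//B3LYP-D3(BJ)/def2-SVP in the gas phase.

The two molecules also meet in a complex at the reactant end of the path, and that minimum is a starting point of its own. The same saddle point carries a 19.0 kcal/mol barrier in electronic energy above the complex of the two partners at ωB97M-V/def2-TZVP//B3LYP-D3(BJ)/def2-SVP in the gas phase.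

We turn to the level that gave the geometries and ask the same question of it. Here the saddle point carries a 3.4 kcal/mol barrier in electronic energy above the separated molecules at B3LYP-D3(BJ)/def2-SVP in the gas phase. Counted from the complex of the two partners the barrier in electronic energy at B3LYP-D3(BJ)/def2-SVP in the gas phase is 13.2 kcal/mol higher than counted from the separated molecules. The depth of the complex is no sharp number here: in a double-zeta basis close partners borrow each other's basis functions, and that lowers both the complex and the transition state by a few kcal/mol against the separated molecules.

Let us leave the starting point alone now and take up the level of theory. What does each level give for one fixed set of structures? Keeping the structures of the saddle point and of the minima on both sides as B3LYP-D3(BJ)/def2-SVP gave them, the barrier in electronic energy above the separated molecules in the gas phase is 3.4 kcal/mol at B3LYP-D3(BJ)/def2-SVP, 9.7 kcal/mol at M06-2X/def2-TZVP, 5.8 kcal/mol at PBE0-D3(BJ)/def2-TZVP and 8.8 kcal/mol at ωB97M-V/def2-TZVP.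

We can also write each shift on the board beside the level of the geometries. Set against B3LYP-D3(BJ)/def2-SVP, M06-2X/def2-TZVP//B3LYP-D3(BJ)/def2-SVP raises the barrier, counted from the separated molecules, by 6.3 kcal/mol, both in electronic energy in the gas phase. Set against B3LYP-D3(BJ)/def2-SVP, PBE0-D3(BJ)/def2-TZVP//B3LYP-D3(BJ)/def2-SVP raises the barrier, counted from the separated molecules, by 2.4 kcal/mol, both in electronic energy in the gas phase.

Where does the step lead, then, once the ring has closed? The path shows a reaction energy of -32.7 kcal/mol in electronic energy between the minima at the two ends of the path at B3LYP-D3(BJ)/def2-SVP in the gas phase. The step carries a reaction energy of -42.9 kcal/mol in electronic energy between the minima at the two ends of the path at ωB97M-V/def2-TZVP//B3LYP-D3(BJ)/def2-SVP in the gas phase.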